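The question: for the step `COCc1ccc([C:9]#[N+:6][S-:8])cc1.Cl[C:2]#[CH:3]>>COCc1ccc(-[c:9]2[n:6][s:8][cH:3][c:2]2Cl)cc1`, how high is the barrier, how long are the two forming bonds at the transition state, and what does that transition state look like?

On seeing the structures, the forecaster reasoned that a nitrile sulfide should be a reactive dipole. As drawn, from left to right, this step is a 1,3-dipolar cycloaddition of a nitrile sulfide to an alkyne. Partner A is `COCc1ccc([C:9]#[N+:6][S-:8])cc1`, which bears N6, S8 and C9, and partner B is `[CH:3]#[C:2]Cl`, which bears C2 and C3.

The drawn structures come next. In partner A, a benzene ring with a methoxymethyl group at its para position holds C9. C9 is triply bonded to N6, and N6 is joined to S8, with a formal positive charge on N6 and a formal negative charge on S8. Partner B is a two-carbon alkyne, in which C2 bears the chlorine and C3 bears the hydrogen. The bonds that must form are C9-C2 and S8-C3. The product contains a five-membered ring of three carbons, one nitrogen and one sulfur, with the nitrogen and the sulfur side by side and with the aryl group and the chlorine on neighbouring ring carbons.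

The forecaster reasoned that a reactive dipole should meet a low electronic barrier. It expected the entropy lost in tightening the complex to add to that barrier. For the geometry, the forecaster expected S8-C3 to be the longer of the two forming bonds at the transition state. It pictured sulfur as large and soft, and it reasoned that sulfur would reach C3 from farther away. The forecaster argued that sulfur bonds should be longer by nature. It thought that sulfur would begin to interact sooner, while the stiffer carbon-carbon bond would have to develop further for the ring to take shape. The forecaster concluded that a strongly exergonic step with both bonds still long should have a central transition state.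

Now the calculation, one question at a time, beginning with the frontier orbitals of the two partners. Partner A has the HOMO of partner A at -5.7 eV at B3LYP-D3(BJ)/def2-SVP and the LUMO of partner A at -1.9 eV at B3LYP-D3(BJ)/def2-SVP. Partner B has the HOMO of partner B at -7.5 eV at B3LYP-D3(BJ)/def2-SVP and the LUMO of partner B at 0.9 eV at B3LYP-D3(BJ)/def2-SVP. The gap from the HOMO of partner A to the LUMO of partner B at B3LYP-D3(BJ)/def2-SVP, 6.6 eV, is larger than the gap from the HOMO of partner B to the LUMO of partner A at B3LYP-D3(BJ)/def2-SVP, 5.6 eV.

The energies come next. Energies are given in free energy (low modes after Grimme, 1 atm) at ωB97M-V/def2-TZVP//B3LYP-D3(BJ)/def2-SVP in the gas phase, unless something else is named, and a barrier is counted from the complex of the two partners. Between its two ends, the step carries a -78.9 kcal/mol reaction energy in free energy (low modes after Grimme, 1 atm) between the minima at the two ends of the path at ωB97M-V/def2-TZVP//B3LYP-D3(BJ)/def2-SVP in the gas phase. The path runs in one stage. How high is the saddle point on that path? The barrier in free energy (low modes after Grimme, 1 atm) above the complex of the two partners in the gas phase, always with the saddle point and the minima on both sides as optimised at B3LYP-D3(BJ)/def2-SVP, comes to 16.7 kcal/mol at B3LYP-D3(BJ)/def2-SVP, 17.2 kcal/mol at B3LYP-D3(BJ)/def2-TZVP, 19.9 kcal/mol at M06-2X/6-311+G(d,p), 20.4 kcal/mol at M06-2X/def2-TZVP and 18.8 kcal/mol at ωB97M-V/def2-TZVP. The blind forecast of 18.0 kcal/mol for the barrier in free energy (low modes after Grimme, 1 atm) above the complex of the two partners at ωB97M-V/def2-TZVP//B3LYP-D3(BJ)/def2-SVP in the gas phase came out 0.8 kcal/mol too low, which counts as a hit.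

Next come the forming bonds themselves. The optimised saddle point has C9-C2 measuring 2.37 Å at the transition state. The forecast of 2.20 Å for C9-C2 came out 0.17 Å too short. On the sulfur side of the new ring, the same structure has S8-C3 measuring 2.66 Å. The forecast of 2.50 Å for S8-C3 came out 0.16 Å too short. The finished ring gives the scale for both distances, with C9-C2 measuring 1.45 Å at the product end of the path and S8-C3 measuring 1.72 Å.

What does the transition state look like in its electrons? Charges are IAO charges and bond orders are Wiberg bond orders in the IAO basis, at B3LYP-D3(BJ)/def2-SVP. Charge passes between the two molecules: partner A has given up 0.10 e of charge at the transition state, and partner B has taken up 0.10 e of charge at the transition state. On the sulfur atom of the dipole, the calculation has a charge of -0.11 e on S8 at the reactant end of the path and then a charge of 0.05 e on S8 at the transition state. On the chlorine-bearing carbon of the alkyne, the corresponding pair is a charge of -0.12 e on C2 at the reactant end of the path and then a charge of -0.16 e on C2 at the transition state.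

The bond orders take the same question further. The saddle point carries a bond order of 0.21 for C9-C2 and a bond order of 0.26 for S8-C3. The two multiple bonds of the partners appear there with a bond order of 2.19 for C9-N6 and a bond order of 2.56 for C2-C3. C9-C2 has covered 17% of the way to its product bond order, and S8-C3 has covered 21% of the way to its product bond order. On average the two forming bonds stand at 19% of their change in bond order. At the transition state, S8-C3 and C9-C2 are about equally far along, and the calculation assigns the pair a synchronicity of 0.91 at the transition state. The blind forecast that the transition state would be central does not hold: the saddle point is early.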